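When people quote "the barrier" for this step, which number do they mean?

Start with the drawing, before any number: `CCC(=O)[C:9]1=[C:4](c2ccccc2)[CH2:1][C:6](=[O:2])[CH2:8]1>>CCC(=O)[C:9]([C:4](c1ccccc1)=[CH2:1])=[CH2:8].[C-:6]#[O+:2]`. The ring on the left has five atoms. C6 carries O2 as a ketone, and its two ring neighbours are the methylene carbons C1 and C8. C1 is bonded to C4, which bears the phenyl group. C8 is bonded to C9, which bears the propanoyl group, and C4 and C9 share the ring double bond. Reading across the arrow, C1-C6 and C8-C6 break. C1-C4 rises to a double bond, C9-C8 rises to a double bond, C6-O2 rises to a triple bond, and C4-C9 drops to a single bond. C6 and O2 leave as carbon monoxide.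

The step drawn here, read from left to right, is a cheletropic loss of carbon monoxide from a cyclic ketone to a diene.

So what is open? How high does the saddle point stand? Does that height change when the same structures go to another method? And what becomes of it when a solvent surrounds them? Keep in mind that one saddle point can carry several numbers, all of them correct.

A first number needs a convention: barriers are counted from the reactant at its lowest located minimum; unless something else is named they are given in electronic energy, in the gas phase, at ωB97M-V/def2-TZVP//B3LYP-D3(BJ)/def2-SVP. For this step the calculation gives a barrier in electronic energy above the reactant at its lowest located minimum at ωB97M-V/def2-TZVP//B3LYP-D3(BJ)/def2-SVP in the gas phase that comes to 55.1 kcal/mol.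

That is one number among several. Now leave the structures exactly as they are and change only the method that assigns the energy.

With the saddle point and the minima on both sides kept as optimised at B3LYP-D3(BJ)/def2-SVP, the barrier in electronic energy above the reactant at its lowest located minimum in the gas phase comes to 53.5 kcal/mol at B3LYP-D3(BJ)/def2-SVP, 53.0 kcal/mol at M06-2X/def2-TZVP, 57.3 kcal/mol at PBE0-D3(BJ)/def2-TZVP, 62.0 kcal/mol at ωB97X-D/def2-SVP and 55.1 kcal/mol at ωB97M-V/def2-TZVP.

You can also read these as shifts, one method at a time. Set against B3LYP-D3(BJ)/def2-SVP, M06-2X/def2-TZVP//B3LYP-D3(BJ)/def2-SVP moves the barrier, counted from the reactant at its lowest located minimum, by 0.5 kcal/mol, which counts as about the same, both in electronic energy in the gas phase. Next, set against B3LYP-D3(BJ)/def2-SVP, PBE0-D3(BJ)/def2-TZVP//B3LYP-D3(BJ)/def2-SVP raises the barrier, counted from the reactant at its lowest located minimum, by 3.8 kcal/mol, both in electronic energy in the gas phase. Third, set against B3LYP-D3(BJ)/def2-SVP, ωB97X-D/def2-SVP//B3LYP-D3(BJ)/def2-SVP raises the barrier, counted from the reactant at its lowest located minimum, by 8.4 kcal/mol, both in electronic energy in the gas phase.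

Now put a solvent around the molecule, beginning with the first of two. Going from the gas phase to a conductor-like polarizable continuum model of toluene at B3LYP-D3(BJ)/def2-SVP, in electronic energy, raises the barrier, counted from the reactant at its lowest located minimum, by 1.5 kcal/mol, and going from the gas phase to the SMD (solvation model based on density) continuum model of toluene at B3LYP-D3(BJ)/def2-SVP, in electronic energy, raises the barrier, counted from the reactant at its lowest located minimum, by 3.8 kcal/mol. Then comes the second solvent. Going from the gas phase to a conductor-like polarizable continuum model of acetonitrile at B3LYP-D3(BJ)/def2-SVP, in electronic energy, raises the barrier, counted from the reactant at its lowest located minimum, by 2.7 kcal/mol, and going from the gas phase to the SMD (solvation model based on density) continuum model of acetonitrile at B3LYP-D3(BJ)/def2-SVP, in electronic energy, raises the barrier, counted from the reactant at its lowest located minimum, by 4.9 kcal/mol.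

Where does the step lead? At the end of the path stand the diene `C=C(C(=C)c1ccccc1)C(=O)CC` and carbon monoxide, `[C-]#[O+]`. For this end of the path the calculation has a reaction energy in electronic energy between the minima at the two ends of the path at B3LYP-D3(BJ)/def2-SVP in the gas phase that comes to 29.6 kcal/mol, and beside it stands a reaction energy in electronic energy between the minima at the two ends of the path at ωB97M-V/def2-TZVP//B3LYP-D3(BJ)/def2-SVP in the gas phase that comes to 24.7 kcal/mol.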